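Before any number is trusted, what do the drawn structures say? The reactant `[H]/N=C1/CCC[CH2:3][O:5]1` is a six-membered ring. In it the oxygen O5 sits between the carbon that carries the exocyclic imine group and the methylene carbon C3. C3 carries the two hydrogens H3a and H3b, and its other neighbour is a ring methylene group. The whole change reads `[H]/N=C1/CCC[CH2:3][O:5]1>>[H][H].[H]/N=C1/CCC[C-:3]=[O+:5]1`.

What has to happen at these atoms? C3-H3a breaks and C3-H3b breaks, both at the same carbon, and H3a-H3b forms, which gives dihydrogen, `[H][H]`. The ring is left as `[H]/N=C1/CCC[C-:3]=[O+:5]1`, where C3 is drawn with a negative formal charge, O5 with a positive one, and C3-O5 rises to a double bond. At the saddle point the reacting atoms C3, H3a and H3b form a ring of three atoms. The saddle point and the minima on both sides of it were optimised at B3LYP-D3(BJ)/def2-SVP; each other level enters as a single point on those geometries.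

A sceptic now needs to know what any quoted energy refers to. Here energies are given in electronic energy at B3LYP-D3(BJ)/def2-SVP in the gas phase, unless something else is named, and a barrier is counted from the minimum at the reactant end of the path.

Two questions are open. What does the dispersion term do to this barrier? And which way, and how far, does the barrier move when the level is changed? On the dispersion term the calculation gives a plain statement: at B3LYP-D3(BJ)/def2-SVP, in electronic energy, the D3(BJ) dispersion term moves the barrier, counted from the minimum at the reactant end of the path, by 0.7 kcal/mol, which counts as about the same. For the other change of level the calculation finds that, in electronic energy in the gas phase, the change from B3LYP-D3(BJ)/def2-SVP to M06-2X/def2-TZVP//B3LYP-D3(BJ)/def2-SVP raises the barrier, counted from the minimum at the reactant end of the path, by 5.8 kcal/mol.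

Shifts alone leave the heights unsaid. How high is the climb from the reactant minimum at each of the three levels? According to the calculation, with the saddle point and the minima on both sides kept as optimised at B3LYP-D3(BJ)/def2-SVP, the barrier in electronic energy above the minimum at the reactant end of the path in the gas phase comes to 91.6 kcal/mol at B3LYP-D3(BJ)/def2-SVP, 92.3 kcal/mol at B3LYP/def2-SVP and 97.4 kcal/mol at M06-2X/def2-TZVP.

What about the energy between the two ends of the path? At the geometry's own level the calculation gives a reaction energy of 84.4 kcal/mol in electronic energy between the minima at the two ends of the path at B3LYP-D3(BJ)/def2-SVP in the gas phase. The same functional with the dispersion term left out gives a reaction energy of 83.8 kcal/mol in electronic energy between the minima at the two ends of the path at B3LYP/def2-SVP//B3LYP-D3(BJ)/def2-SVP in the gas phase. The third level gives a reaction energy of 84.1 kcal/mol in electronic energy between the minima at the two ends of the path at M06-2X/def2-TZVP//B3LYP-D3(BJ)/def2-SVP in the gas phase.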